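On first sight of the structures, the forecaster reasoned that an alkene would insert into a carbon-carbon single bond in one concerted move. What exactly is on the table? Partner A is `[H]/N=C/[C:5](=O)/[CH:3]=N/[H]`, which bears C3 and C5, and partner B is `[CH2:6]=[CH2:9]`, which bears C6 and C9. C5 is a carbonyl carbon, joined to the imine carbon C3 and to a second imine carbon. Two bonds form, C9-C5 and C6-C3, while C5-C3 breaks and C9-C6 drops to a single bond. At the transition state the reacting atoms form a ring of four atoms.

What would such a step cost? The forecaster reasoned that electrons moving suprafacially around this ring would find no favourable orbital topology. The forecaster thought the carbonyl group on C5 and the imine group on C3 would stabilize radical character at the ends of the breaking bond. The forecaster argued that repulsion between the adjacent pi systems should weaken C5-C3 somewhat. The forecaster concluded that the barrier should lie below the extreme values of unfunctionalized alkanes.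

And the look of the saddle point? The forecaster argued that a strong sigma bond and the alkene pi bond would both have to give way before the new bonds gained strength. The forecaster pictured a saddle point near the middle of the path. At that point C5-C3 should be stretched and C9-C5 should still be long.

Each of these claims needs a number, and the height of the climb comes first. Energies are given in electronic energy at ωB97M-V/def2-TZVP//B3LYP-D3(BJ)/def2-SVP in the gas phase, unless something else is named, and a barrier is counted from the complex of the two partners. Starting from the separated molecules, the calculation reaches a barrier in electronic energy above the separated molecules at B3LYP-D3(BJ)/def2-SVP in the gas phase that comes to 52.6 kcal/mol. From the complex of the two partners it gives a barrier in electronic energy above the complex of the two partners at ωB97M-V/def2-TZVP//B3LYP-D3(BJ)/def2-SVP in the gas phase that comes to 59.2 kcal/mol. The blind forecast of 72.0 kcal/mol for the barrier in electronic energy above the complex of the two partners at ωB97M-V/def2-TZVP//B3LYP-D3(BJ)/def2-SVP in the gas phase was 12.8 kcal/mol too high.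

Where does that energy go? The electronic distortion energy of partner A at B3LYP-D3(BJ)/def2-SVP in the gas phase, 46.4 kcal/mol, is larger than that of partner B, 10.9 kcal/mol. Set against this stands an electronic interaction energy of -4.8 kcal/mol between the two distorted partners at the transition state at B3LYP-D3(BJ)/def2-SVP in the gas phase. Is anything recovered once the saddle is passed? The path ends with a reaction energy in electronic energy between the minima at the two ends of the path at ωB97M-V/def2-TZVP//B3LYP-D3(BJ)/def2-SVP in the gas phase that comes to -31.8 kcal/mol.

Which pair of frontier orbitals lies closer? The gap from the HOMO of partner A to the LUMO of partner B at B3LYP-D3(BJ)/def2-SVP, 7.1 eV, is larger than the gap from the HOMO of partner B to the LUMO of partner A at B3LYP-D3(BJ)/def2-SVP, 5.0 eV. Before any charge can be read, its meaning has to be fixed: charges are IAO charges and bond orders are Wiberg bond orders in the IAO basis, at B3LYP-D3(BJ)/def2-SVP. How much charge crosses between the partners? Partner A has taken up 0.25 e of charge at the transition state. The atom to check is C6, with -0.28 e on C6 at the reactant end of the path and -0.12 e on C6 at the transition state.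

Now the ring itself. Is the structure a true saddle point? The calculation has a single imaginary frequency of 858i cm-1. The bond under attack begins with a C5-C3 distance of 1.50 Å at the reactant end of the path. The optimised saddle point has a C5-C3 distance of 1.72 Å at the transition state. The forecast of 2.10 Å for C5-C3 was 0.38 Å too long.

The new bond on C5 comes next, with a C9-C5 distance of 1.69 Å. The forecast of 2.25 Å for C9-C5 was 0.56 Å too long. What of the other new bond? C6-C3 at the transition state, 2.16 Å, is longer than C9-C5, 1.69 Å.

Lengths alone leave open how far each bond has come, so the bond orders must be asked. The bond order of C6-C3 at the transition state, 0.26, is smaller than that of C9-C5, 0.68. Within partner B the calculation has a C9-C6 bond order of 1.23 at the transition state. Measured against the two ends of the path, C9-C5 stands at 69% of its change in bond order, C6-C3 stands at 25% of its change in bond order, and C5-C3 stands at 33% of its change in bond order. The three forming and breaking bonds have made 42% of their change in bond order on average. The blind forecast that the transition state would be central holds: this is a central transition state.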